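`[CH2:6]=[CH:9][CH:4]=[CH2:2].CC(C)[CH:3]=[O:5]`

Let us draw the ring of atoms in which the bonds change: C6, C9, C4 and C2 of the diene `[CH2:6]=[CH:9][CH:4]=[CH2:2]`, then O5 and C3 of the aldehyde `CC(C)[CH:3]=[O:5]`. At the saddle point these reacting atoms form a ring of six, and its shape is endo. We go round it bond by bond. C6-C3 forms and C2-O5 forms, which makes two new bonds. C6-C9 drops to a single bond, C4-C2 drops to a single bond, and C3-O5 drops to a single bond. C9-C4, in the middle of the diene, rises to a double bond. What we are left with is `CC(C)[C@H:3]1[CH2:6][CH:9]=[CH:4][CH2:2][O:5]1`, with the isopropyl group still on C3, next to the ring oxygen.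

The saddle point, the two reactants and the product were all optimised at B3LYP-D3(BJ)/def2-SVP in the gas phase, and every other level we look at is a single point on those geometries. So we have two questions on the board. How high is the barrier at the geometry's own level? And how does the number differ when the same structures are evaluated at the other two levels?

Before any energy, our convention: what follows is electronic energy at B3LYP-D3(BJ)/def2-SVP in the gas phase wherever nothing else is named, with each barrier counted from the separated molecules. For the climb to the saddle point the calculation finds a barrier of 21.7 kcal/mol in electronic energy above the separated molecules at B3LYP-D3(BJ)/def2-SVP in the gas phase. On the product side we have a reaction energy in electronic energy between the separate, relaxed molecules of the two sides at B3LYP-D3(BJ)/def2-SVP in the gas phase that comes to -25.9 kcal/mol.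

Now we turn to the single points. They yield a barrier of 21.9 kcal/mol in electronic energy above the separated molecules at PBE0-D3(BJ)/def2-TZVP//B3LYP-D3(BJ)/def2-SVP in the gas phase. Set against the geometry's own level, going from B3LYP-D3(BJ)/def2-SVP to PBE0-D3(BJ)/def2-TZVP//B3LYP-D3(BJ)/def2-SVP, in electronic energy in the gas phase, moves the barrier, counted from the separated molecules, by 0.2 kcal/mol, which counts as about the same. For the whole step we write down a reaction energy in electronic energy between the separate, relaxed molecules of the two sides at PBE0-D3(BJ)/def2-TZVP//B3LYP-D3(BJ)/def2-SVP in the gas phase that comes to -29.5 kcal/mol.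

One set of single points remains on the board. Here we get a barrier of 26.8 kcal/mol in electronic energy above the separated molecules at ωB97X-D/6-311+G(d,p)//B3LYP-D3(BJ)/def2-SVP in the gas phase. For the whole step we note a reaction energy in electronic energy between the separate, relaxed molecules of the two sides at ωB97X-D/6-311+G(d,p)//B3LYP-D3(BJ)/def2-SVP in the gas phase that comes to -26.1 kcal/mol. As for the shift, going from B3LYP-D3(BJ)/def2-SVP to ωB97X-D/6-311+G(d,p)//B3LYP-D3(BJ)/def2-SVP, in electronic energy in the gas phase, raises the barrier, counted from the separated molecules, by 5.0 kcal/mol.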